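Question: for the step `C/[N:4]=[C:8](\O)[NH:9][CH2:1][CH3:5]>>C[N:4](/[C:8](O)=[NH+:9]\[CH2-:1])[CH3:5]`, which bonds change, and how high is the barrier at each of the levels applied to the saddle point?

Answer. C5-N4 forms and C1-C5 breaks. In the reactant `C/[N:4]=[C:8](\O)[NH:9][CH2:1][CH3:5]` the methyl carbon C5 is the end of an ethyl group: it is bonded to the methylene carbon C1, and C1 is bonded to N9, which carries one hydrogen. N9 is joined to the central carbon C8, which also bears a hydroxyl group and is drawn with a double bond to N4; N4 has a methyl group of its own. In the product `C[N:4](/[C:8](O)=[NH+:9]\[CH2-:1])[CH3:5]` the methyl group C5 stands on N4, and N4 now carries two methyl groups. Along with this, C8-N4 drops to a single bond. C1 remains on N9 as a methylene end with a formal negative charge, and N9 is drawn with a formal positive charge and a double bond to C8. The product therefore has two formal charges where the reactant has none, and a methyl group has passed from carbon to nitrogen across the chain C1, N9, C8, N4.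

Two things are open. How high is the barrier for this methyl shift, and by how much does the number differ from level to level? One convention comes ahead of the energies: the level is B3LYP-D3(BJ)/def2-SVP in the gas phase and the energies are given in electronic energy, unless something else is named; a barrier is counted from the minimum at the reactant end of the path. The saddle point and the minima on both sides were optimised at this level, and every other level is a single point on those structures.

For the methyl shift, the barrier in electronic energy above the minimum at the reactant end of the path in the gas phase, always with the saddle point and the minima on both sides as optimised at B3LYP-D3(BJ)/def2-SVP, comes to 94.1 kcal/mol at B3LYP-D3(BJ)/def2-SVP, 95.7 kcal/mol at B3LYP/def2-SVP and 99.9 kcal/mol at M06-2X/def2-TZVP.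

The energy of the charged product against the reactant is the next question. At the geometry's own level the calculation finds a reaction energy in electronic energy between the minima at the two ends of the path at B3LYP-D3(BJ)/def2-SVP in the gas phase that comes to 57.7 kcal/mol. With the dispersion term left out there is a reaction energy in electronic energy between the minima at the two ends of the path at B3LYP/def2-SVP//B3LYP-D3(BJ)/def2-SVP in the gas phase that comes to 58.7 kcal/mol. The third level yields a reaction energy in electronic energy between the minima at the two ends of the path at M06-2X/def2-TZVP//B3LYP-D3(BJ)/def2-SVP in the gas phase that comes to 61.9 kcal/mol.

Now the shifts of the barrier against the geometry's own level. As for the dispersion term, at B3LYP-D3(BJ)/def2-SVP, in electronic energy, the D3(BJ) dispersion term lowers the barrier, counted from the minimum at the reactant end of the path, by 1.6 kcal/mol. As for the third level, in electronic energy in the gas phase, the change from B3LYP-D3(BJ)/def2-SVP to M06-2X/def2-TZVP//B3LYP-D3(BJ)/def2-SVP raises the barrier, counted from the minimum at the reactant end of the path, by 5.8 kcal/mol.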